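`Fc1cc(F)cc([C@H:9]2[CH:6]=[CH:5][S:2]2)c1>>Fc1cc(F)cc(/[CH:9]=[CH:6]/[CH:5]=[S:2])c1`

`Fc1ccc([C@H:9]2[CH:6]=[CH:5][S:2]2)cc1>>Fc1ccc(/[CH:9]=[CH:6]/[CH:5]=[S:2])cc1`

As drawn, from left to right, either reaction is a four-electron ring opening of a 2H-thiete.

Both reactions share one reacting core, a four-membered thiete ring made of S2, C5, C6 and C9. In this ring S2 is bonded to C5 and C9, C5 and C6 are joined by a double bond, and C6 is joined to C9 by a single bond. C9 is the saturated ring carbon; it bears one hydrogen and an aryl group, and it is a stereocentre as drawn. In the 3,5-difluorophenyl member and the 4-fluorophenyl member alike, the S2-C9 bond breaks and the ring opens. C5-C6 drops to a single bond, C6-C9 rises to a double bond, and S2-C5 rises to a double bond. The one group that is changed is the aryl group, and it sits directly on C9, an atom of the breaking bond. The 3,5-difluorophenyl member carries fluorine at the two meta positions of that aryl ring; the 4-fluorophenyl member carries fluorine at the para position. Each product is an open-chain thioaldehyde: the aryl ring stands on C9, the new carbon-carbon double bond is drawn E, and the chain ends at sulfur.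

The kind of energy and the level stay the same throughout: electronic energy, at B3LYP-D3(BJ)/def2-SVP; the two barriers have the same kind of zero: the reactant at its lowest located minimum; gaps of 1.0 kcal/mol or less are left uncalled; both media use one set of geometries, optimised in the gas phase.

The 3,5-difluorophenyl member comes to a barrier of 15.7 kcal/mol in the gas phase, the 4-fluorophenyl member to one of 14.0 kcal/mol; the 4-fluorophenyl member's is the lower by 1.7 kcal/mol.

In a conductor-like polarizable continuum model of acetonitrile, the 3,5-difluorophenyl member has a barrier of 14.5 kcal/mol and the 4-fluorophenyl member one of 12.2 kcal/mol; the 4-fluorophenyl member's is the lower by 2.3 kcal/mol.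

The change from the gas phase to the conductor-like model of acetonitrile moves the 3,5-difluorophenyl member's barrier by -1.2 kcal/mol and the 4-fluorophenyl member's by -1.8 kcal/mol; the gap between the two, counted as the 4-fluorophenyl member's barrier less the 3,5-difluorophenyl member's, changes from -1.7 kcal/mol to -2.3 kcal/mol, by 0.6 kcal/mol.

Across 114 counted pairs of 91 reactions in this class, a gap moves by 0.4 kcal/mol in the median where a barrier moves by 1.2 kcal/mol (sizes alone), and by 0.9 kcal/mol or less in eight pairs of ten; among the 72 pairs with a called gap in the gas phase the order is the same in the conductor-like model of acetonitrile for 67, the other way round for none and too close to call for 5; this pair is among those counted.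

Should a further pair of this class come up, carry the gap over from the gas phase to the conductor-like model of acetonitrile unchanged and allow 0.9 kcal/mol, which covers eight cases of ten; a single barrier is another matter: its median move, 1.2 kcal/mol, is at least twice the gap's, 0.4 kcal/mol; these numbers leave aside how near the continuum model comes to the truth.

The gap of this pair moves by 0.6 kcal/mol, which lies within the 0.9 kcal/mol that covers eight cases of ten; the 4-fluorophenyl member has the lower barrier in the gas phase and in the conductor-like model of acetonitrile alike: the order holds.

How often such an estimate holds was counted on some computed cases of the class; for further cases it may hold less often.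

Outside that comparison, on the same geometries, the more reliable ωB97M-V/def2-TZVP gives gas-phase barriers of 23.4 kcal/mol for the 3,5-difluorophenyl member and 21.6 kcal/mol for the 4-fluorophenyl member.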